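Here is what we have on the board: `O=c1o[cH:7][cH:6][cH:4][cH:2]1.CS[C:9]#[CH:5]>>CS[C:9]1=[CH:5][C@H:7]2OC(=O)[C@@H:2]1[CH:4]=[CH:6]2`. The pyrone ring as drawn has six atoms. On that ring, C2 sits next to the carbonyl carbon and C7 sits next to the ring oxygen, with C4 and C6 between them on the other side. On the alkyne, C9 carries the methylthio group and C5 carries a hydrogen. As drawn, from left to right, this step is a Diels-Alder reaction of a 2-pyrone with an alkyne. Two bonds form, C2-C9 and C7-C5. The drawn product has a double bond at C9-C5 and another at C4-C6.

What should we make of these groups from the drawing alone? The forecaster reasoned that the carbonyl group would pull density from C2, while the ring oxygen would feed density to C7; this is probably backwards, since through the diene the carbonyl pulls from C7 and the ring oxygen feeds C2. It reasoned that the sulfur lone pairs would push density onto C5 and would leave C9 the more electron-deficient carbon. The forecaster thus wrongly judged this pairing a mismatch (the nucleophilic C5 in fact meets C7, the diene's electrophilic end), so it expected no strong polarization to separate the two bonds. The forecaster reasoned that C7-C5 would hold a small lead because the methylthio group on C9 would meet repulsion near the carbonyl region. The forecaster reasoned that the barrier would have to pay for the pyrone giving up its stabilization. It also reasoned that the alkyne would have no withdrawing group to ease the climb. The forecaster expected a central transition state and one smooth stage.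

Now we turn to the calculation. The level is B3LYP-D3(BJ)/def2-SVP in the gas phase and the energies are given in electronic energy, unless something else is named; a barrier is counted from the complex of the two partners. The bond orders are of Wiberg's kind, in the IAO basis and the charges are IAO charges.

Where does the transition state lie? The transition state lies at 35% of the stretch of the path in which the bonds change. At that point we put our eyes on C2-C9 and C7-C5. 35% into the stretch of the path in which the bonds change, the electronic energy at B3LYP-D3(BJ)/def2-SVP in the gas phase stands at 24.8 kcal/mol above the complex of the two partners; C2-C9 is 2.50 Å long (bond order 0.23), C7-C5 is 2.04 Å long (0.42). The lead of C7-C5 here is larger than the small one that the forecaster expected.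

How high is the barrier? The calculation gives a 27.3 kcal/mol barrier in electronic energy above the complex of the two partners at ωB97M-V/def2-TZVP//B3LYP-D3(BJ)/def2-SVP in the gas phase. Beside it stands a 24.8 kcal/mol barrier in electronic energy above the complex of the two partners at B3LYP-D3(BJ)/def2-SVP in the gas phase. The blind forecast of 26.0 kcal/mol for the barrier in electronic energy above the complex of the two partners at B3LYP-D3(BJ)/def2-SVP in the gas phase lies 1.2 kcal/mol over the calculated value and counts as a hit.

Next, the position of the saddle point. The blind forecast that the transition state would be central does not hold: judged by how far the bond changes have come at the transition state, 33% on average (under 40% early, over 60% late), the transition state is early; the per cent of the stretch says where it lies on the way, which is another measure.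

Do C7-C5 and C2-C9 change together or one after the other? The blind forecast that C7-C5 would change before C2-C9 along the path holds: along the path C2-C9 lags behind C7-C5. C7-C5 is half changed at 40% of the stretch of the path in which the bonds change, and C2-C9 is half changed at 59% of that stretch. As for the shape of the path, the blind forecast that the path would run in one stage holds: along the path the bonds change in one stage.

Then we return to the same two bonds, C2-C9 and C7-C5, on the far side of the saddle point. 75% into the stretch of the path in which the bonds change, the electronic energy at B3LYP-D3(BJ)/def2-SVP in the gas phase stands at 1.7 kcal/mol above the complex of the two partners; C2-C9 is 2.06 Å long (bond order 0.67), C7-C5 is 1.59 Å long (0.92).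

The point at 75% of that stretch is not the path's end: its energy stands 33.7 kcal/mol above the minimum at the product end of the path. The calculation gives a reaction energy in electronic energy between the minima at the two ends of the path at B3LYP-D3(BJ)/def2-SVP in the gas phase that comes to -32.0 kcal/mol.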